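Look at the reactant with me, `[CH2-:3][N+:8]([C:7]#N)=[C:2](C)C`, and start where the forecaster started. The forecaster thought of a cyano group that would move from N8 to the neighbouring carbon C3. You can read the rest off the drawing. N8 carries a formal positive charge, C3 next to it a formal negative one, and the cyano carbon C7 hangs on N8. In the product, `C[C:2](C)=[N:8][CH2:3][C:7]#N`, no formal charge is left and C7 is bonded to C3. The whole step is `C[C:2](C)=[N+:8]([C:7]#N)[CH2-:3]>>C[C:2](C)=[N:8][CH2:3][C:7]#N`. What has to happen? C3-C7 forms and N8-C7 breaks.

Now the reasoning toward the guesses. The forecaster reasoned that a reactant with opposite charges on adjacent atoms should release a great deal of energy on becoming a neutral molecule. From that it expected a transition state on the reactant side, with the breaking bond expected to be stretched only somewhat and the forming bond expected to be still long. The forecaster pictured C7 bridging the two atoms during the shift. It reasoned that the lone pair on C3 could feed the cyano group while the link to N8 would loosen. What about the cost? The forecaster argued that bonding one carbon to two atoms at once should be expensive, since the overlap would be poor. It also thought that the high energy of the starting material and the driving force would keep the barrier within bounds.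

So much for the view from the structures alone. You now turn to the optimised saddle point, and you begin with geometry. Is it a true saddle point? It has a single imaginary frequency of 530i cm-1. Where does C7 stand relative to C3? The optimised structure shows a C3-C7 distance of 1.79 Å at the transition state, on the way to a C3-C7 distance of 1.47 Å at the product end of the path. On this length, the blind forecast of 2.00 Å for C3-C7 at the transition state came out 0.21 Å too long. And the bond that has to go? It starts from an N8-C7 distance of 1.37 Å at the reactant end of the path, and the saddle point has an N8-C7 distance of 1.41 Å at the transition state. The forecast of 1.75 Å for N8-C7 came out 0.34 Å too long.

Which of the two bonds moves in the imaginary mode? In the calculation C3-C7 makes up 93% of the stretching of the two forming and breaking bonds in the imaginary mode.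

Lengths are one measure; you also want to know how much bonding there is. A word on definitions: charges are IAO charges and bond orders are Wiberg bond orders in the IAO basis, at B3LYP-D3(BJ)/def2-SVP. The saddle point carries a bond order of 0.49 for C3-C7 at the transition state and a bond order of 0.92 for N8-C7. How far along is each bond? Counted in this way, C3-C7 stands at 47% of its change in bond order, while N8-C7 stands at 15% of its change in bond order. As for the sequence, along the path N8-C7 lags behind C3-C7. Is there any pause on the way? The computed answer is that the path has a single stage. For the pair as a whole, on average the two forming and breaking bonds stand at 31% of their change in bond order at the transition state. Position of the saddle point: the blind forecast that the transition state would be early holds: the saddle point is early.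

You may also ask what the charged atoms do. C3 goes from a charge of -0.41 e on C3 at the reactant end of the path to a charge of -0.31 e on C3 at the transition state. Its neighbour N8 goes from a charge of 0.03 e on N8 at the reactant end of the path to a charge of -0.05 e on N8 at the transition state.

Now the energies, and a convention for them: energies are given in electronic energy at ωB97M-V/def2-TZVP//B3LYP-D3(BJ)/def2-SVP in the gas phase, unless something else is named, and a barrier is counted from the minimum at the reactant end of the path. How much does the step give back? From end to end the calculation finds a -56.6 kcal/mol reaction energy in electronic energy between the minima at the two ends of the path at ωB97M-V/def2-TZVP//B3LYP-D3(BJ)/def2-SVP in the gas phase. How high is the climb, and does it depend on the functional? Two other treatments come to a 24.6 kcal/mol barrier in electronic energy above the minimum at the reactant end of the path at B3LYP-D3(BJ)/def2-SVP in the gas phase and to a 24.9 kcal/mol barrier in electronic energy above the minimum at the reactant end of the path at M06-2X/def2-TZVP//B3LYP-D3(BJ)/def2-SVP in the gas phase. The reference treatment yields a 24.8 kcal/mol barrier in electronic energy above the minimum at the reactant end of the path at ωB97M-V/def2-TZVP//B3LYP-D3(BJ)/def2-SVP in the gas phase. For that last figure, the blind forecast of 25.0 kcal/mol for the barrier in electronic energy above the minimum at the reactant end of the path at ωB97M-V/def2-TZVP//B3LYP-D3(BJ)/def2-SVP in the gas phase came out 0.2 kcal/mol too high, which counts as a hit.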